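On one side of this step stands chloroketene, `O=[C:5]=[CH:4]Cl`; on the other, the aldehyde `[O:1]=[CH:6]c1cc(F)cc(F)c1`. In the ketene, C4 bears the chlorine and a hydrogen and is doubly bonded to C5, which also carries the terminal oxygen. In the aldehyde, C6 bears a hydrogen and a phenyl ring with two fluorines, both meta to C6, and is doubly bonded to O1. The drawn product, `O=C1O[C@H](c2cc(F)cc(F)c2)[C@@H]1Cl`, holds a four-membered ring of three carbons and one oxygen, with the chlorine and the difluorophenyl group on neighbouring ring carbons.

Two bonds form. C4-C6 forms between the chlorine-bearing carbon and the aldehyde carbon, and C5-O1 forms between the ketene carbon and the aldehyde oxygen. C4-C5 drops to a single bond, and C6-O1 drops to a single bond.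

The saddle point of this step and the minima on both sides were optimised at B3LYP-D3(BJ)/def2-SVP in the gas phase. Every other level here is a single point on those structures. How high is the barrier at the level of the optimisation? What do the other two levels give for the same saddle point? And what does each level give for the energy of the whole step?

An energy scale comes next: barriers are counted from the separated molecules; unless something else is named they are given in electronic energy, in the gas phase, at B3LYP-D3(BJ)/def2-SVP. The ring formation has a 13.1 kcal/mol barrier in electronic energy above the separated molecules at B3LYP-D3(BJ)/def2-SVP in the gas phase. The first single point gives a 19.0 kcal/mol barrier in electronic energy above the separated molecules at B3LYP/def2-SVP//B3LYP-D3(BJ)/def2-SVP in the gas phase. The second comes to an 18.5 kcal/mol barrier in electronic energy above the separated molecules at ωB97X-D/def2-SVP//B3LYP-D3(BJ)/def2-SVP in the gas phase.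

Now the two sides of the step, the separated reactants and the separate product. The optimised structures carry a -33.3 kcal/mol reaction energy in electronic energy between the separate, relaxed molecules of the two sides at B3LYP-D3(BJ)/def2-SVP in the gas phase. The first single point on them gives a -27.1 kcal/mol reaction energy in electronic energy between the separate, relaxed molecules of the two sides at B3LYP/def2-SVP//B3LYP-D3(BJ)/def2-SVP in the gas phase. The second gives a -38.4 kcal/mol reaction energy in electronic energy between the separate, relaxed molecules of the two sides at ωB97X-D/def2-SVP//B3LYP-D3(BJ)/def2-SVP in the gas phase.

This discussion stays with one saddle point and these three levels. How far does each single-point barrier stand from that of the optimisation level? Taking the levels in the same order, the dispersion term comes in for the first pair: at B3LYP-D3(BJ)/def2-SVP, in electronic energy, the D3(BJ) dispersion term lowers the barrier, counted from the separated molecules, by 5.9 kcal/mol. For the second pair, the calculation states the difference directly: in electronic energy in the gas phase, the change from B3LYP-D3(BJ)/def2-SVP to ωB97X-D/def2-SVP//B3LYP-D3(BJ)/def2-SVP raises the barrier, counted from the separated molecules, by 5.4 kcal/mol.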